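In `N[C:7](C/[CH:1]=[CH:2]\N)=[O:8]>>N[C@@:7]12C[C@@H:1]1[C@H:2](N)[O:8]2` an amino group sits on C7 and another on C2, and a methylene carbon stands between C7 and C1. In this step, as in every member of its class, a carbon-carbon bond forms, a carbon-oxygen bond forms, a carbon-carbon double bond becomes a single bond and a carbon-oxygen double bond becomes a single bond; the members are steps that start from one molecule, all from a public data set and recomputed here. For the class it counts which bonds change and which of them share an atom, nothing else in the molecule; no member has more than 9 non-hydrogen atoms.

What is the reactant? It is one open chain. One end is a primary amide, with the carbonyl carbon C7 double-bonded to O8 and bearing the amino group and the methylene carbon. The other end is an enamine: C1 is double-bonded to C2, and C2 carries the second amino group. C1 and C2 each hold one hydrogen, and the methylene carbon and the amino group stand cis across their double bond.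

Which atoms pair up? C7-C1 forms between the carbonyl carbon and the alkene carbon that carries the methylene group. C2-O8 forms between the alkene carbon that carries nitrogen and the carbonyl oxygen. C2-C1 drops to a single bond, and C7-O8 drops to a single bond. At the saddle point the reacting atoms C1, C2, C7 and O8 form a ring of four atoms.

What is new in the product `N[C@@H:2]1[O:8][C@:7]2(N)C[C@H:1]12`? It is bicyclic: a three-membered carbon ring and a four-membered ring containing oxygen share the C7-C1 bond. C7 now bears nitrogen, oxygen and two carbons, C2 bears nitrogen, oxygen, carbon and hydrogen, and O8 is an ether oxygen.

One level throughout, B3LYP-D3(BJ)/def2-SVP, gas phase, geometries and harmonic frequencies included; in this class one molecule passes through the saddle point; each barrier is taken from the minimum at the reactant end of the path. No vibration is ever at rest; what all of them keep at absolute zero is the zero-point energy, and its change enters the barrier. This step's barrier is 72.8 kcal/mol in electronic energy and 71.1 kcal/mol with zero-point energy: a correction of -1.7 kcal/mol. Counted over 107 of the class's steps, the correction has a median of -1.6 kcal/mol; the middle four fifths reach from -2.5 kcal/mol to -1.0 kcal/mol; the step told here lies inside that range. On a further step of the class take 1.6 kcal/mol off the electronic barrier and keep a margin of 0.9 kcal/mol: that held in at least four of five counted steps. On this step the rule predicts 71.2 kcal/mol, the calculation finds 71.1 kcal/mol, 0.1 kcal/mol away, inside the margin.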